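How high is the barrier when this amide bond turns? Start with the drawing.

`[N:1]([CH:6]1[CH2:2]CCCC1)([C:5]([CH3:7])=[O:8])[CH2:3][c:4]1ncnc2c1ncn2[C@H]1[C@H](O)[C@@H]([C@@H](CO)O1)O`

Follow the chain outward from the sugar. The sugar ring holds a purine, and purine carbon C4 carries the methylene C3, which leads to N1. N1 also bears a cyclohexane ring through C6 and the acetyl group through C5, with its methyl C7 and its oxygen O8. The moving part is C5-N1: hold that bond in your mind and you turn the acetyl group against everything else on N1. No bond forms or breaks: this is a rotation around the carbon-nitrogen bond in a tertiary amide. Where do the numbers come from? Both geometries and energies are those of a neural network potential, OrbMol v2. Take the forecast first, then the calculation.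

A forecaster looked at this drawing and reasoned through the bond. The forecaster judged that C5-N1 held partial double-bond character, as the lone pair on N1 spread into the carbonyl, and that turning the bond broke this overlap, which put the saddle near a perpendicular arrangement with N1 clearly pyramidal. A simple dialkyl acetamide in the gas phase, with nothing around it to stabilise the more dipolar planar form, seemed a fair reference point for the barrier. The branched C6 sat beside the small O8 while C3 faced C7, and the forecaster took this for the better planar arrangement, though it still carried real strain, part of which twisting relieved, and that pulled the barrier down from the simple amide. The electron-poor purine on C3 also weakened the donation from N1 a little, which pointed the same way. The sugar seemed too remote to matter. The lost conjugation at the saddle was taken to stretch the axis toward a single bond to a pyramidal nitrogen.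

What did the calculation find? Barriers count from the starting form, in gas-phase electronic energy. The computation yields a saddle point 20.5 kcal/mol above the start. The barrier is that of one initial conformer. On the barrier the forecaster said 15.5 kcal/mol, which is 5.0 kcal/mol too low.

Where does the path end? The end minus the start comes to 0.4 kcal/mol, and the two count as level. In the starting form C6 stands on the side of O8, and in the final form C3 does.

How does the bond get there? Read the torsions as a clock for the turn. The torsion angle O8-C5-N1-C3 is about 160° in the starting form, 67° at the top of the barrier and about -5° in the final form. At the top of the barrier the dihedral angle O8-C5-N1-C6 comes to -75°; it is about 5° in the starting form and about -175° in the final form. At the top of the barrier both groups on N1 lean toward O8, one on each face of the carbonyl plane.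

What happens to the axis? C5-N1 is 1.38 Å in the starting form, 1.44 Å at the top of the barrier and 1.37 Å in the final form. The guess of 1.44 Å for the axis at the transition state met the computed value. And the nitrogen? The total of the bond angles around N1 is 354° in the starting form, about 345° at the top of the barrier and 360° in the final form. In the starting form C5-C7 is 1.52 Å, at the top of the barrier 1.50 Å, in the final form 1.51 Å. Keep the yardstick in view. The potential aims to copy ωB97M-V with def2-TZVPD.

Does anything else move? A turn about C3-C4 comes with the motion, and the group joined through N1-C6 turns as well. In the starting form the torsion angle C5-N1-C6-C2 is about 165°, at the top of the barrier 91°, in the final form about 105°.

Is there another route? Just one of the two paths over the top was followed.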